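Look at the groups as drawn in `C[O:5][C:4](C)(C)[C:1]#[CH:9]>>C[O:5][CH:9]=[C:1]=[C:4](C)C`: C4 carries two methyl groups and a methoxy group, bonded through O5, and its fourth bond goes to C1, the inner carbon of a terminal alkyne whose outer carbon, C9, carries one hydrogen. What changes in this step is this: a carbon-oxygen bond forms, a carbon-oxygen bond breaks, a carbon-carbon single bond becomes a double bond and a carbon-carbon triple bond becomes a double bond; the class of this step holds steps that start from one molecule, taken from two public data sets and computed anew, that share one pattern of such changes with it. Membership goes by the changing bonds and by which of them share an atom, not by what else the molecule bears; the largest member has 8 non-hydrogen atoms.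

Which atoms take part here? You have four of them, joined as a chain in the reactant: O5, C4, C1 and C9. Notice that O5 and C9 share no bond as drawn, and that two carbons, C4 and C1, stand between them. What happens at O5? It is bonded to its methyl group and to C4; O5-C4 breaks and O5-C9 forms. And what happens along the carbon chain? C1-C9, drawn as a triple bond, drops to a double bond, and C4-C1, drawn as a single bond, rises to a double bond. What do you have in the product, then? It is an allene: C9 now bears the methoxy group and its hydrogen, C1 bears two double bonds and no substituent, and C4 bears the two methyl groups. What shape do the reacting atoms take at the saddle point? There O5, C4, C1 and C9 form a ring of four atoms.

In this class one molecule passes through the saddle point; level, geometries and harmonic frequencies: B3LYP-D3(BJ)/def2-SVP, gas phase; both barriers count from the minimum at the reactant end of the path. To the electronic barrier is added the change in zero-point energy, the energy that a molecule's vibrations keep even at absolute zero. With zero-point energy the barrier of this step reads 59.5 kcal/mol, in electronic energy 61.2 kcal/mol: they differ by the correction, -1.7 kcal/mol. 33 of this class's steps give a median correction of -1.7 kcal/mol; their middle four fifths span -2.1 kcal/mol to -1.5 kcal/mol; the step told here lies inside that range. A margin of 0.4 kcal/mol around the electronic barrier less 1.7 kcal/mol took in at least four in five of these steps: keep it for a further step. On this step the rule predicts 59.5 kcal/mol, the calculation finds 59.5 kcal/mol, 0.0 kcal/mol away, inside the margin.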